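`O=[C:6]1[CH2:4][C@@H:3](C2CC2)[O:9]1`

On the reacting atoms of this lactone, as drawn, C3 bears a cyclopropyl group and one hydrogen, C4 is a methylene carbon with two hydrogens, C6 bears an exocyclic carbonyl oxygen, and O9 is a ring oxygen with no substituent of its own. The step as drawn is `O=[C:6]1[CH2:4][C@@H:3](C2CC2)[O:9]1>>O=[C:6]=[CH2:4].C1CC1[CH:3]=[O:9]`. As drawn, from left to right, this step is a [2+2] cycloreversion of a beta-lactone to a ketene and a carbonyl compound.

What is the reactant? It is `O=[C:6]1[CH2:4][C@@H:3](C2CC2)[O:9]1`, a four-membered ring of C6, C4, C3 and O9, in which C6 is the carbonyl carbon of the ester and O9 its single-bonded oxygen. C3 is the one stereocentre drawn, and the cyclopropyl group is attached to it outside the four-membered ring.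

Which ring bonds are lost? The four-membered ring has four bonds, and two of them, which share no atom, break: C4-C3 and O9-C6. The remaining two ring bonds, C4-C6 and C3-O9, stay between the same atoms. The bonds of the cyclopropyl group appear nowhere among the changes, and neither does the bond that joins this group to C3.

What does each fragment bear at the end? C4-C6 rises to a double bond in the ketene `O=[C:6]=[CH2:4]`, where C6 is doubly bonded to both of its neighbours and C4 is a methylene end. C3-O9 rises to a double bond in the aldehyde `C1CC1[CH:3]=[O:9]`, where C3 bears the cyclopropyl group and one hydrogen and is no longer a stereocentre.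

Barriers from the reactant at its lowest located minimum, in electronic energy, in the gas phase, on geometries optimised at B3LYP-D3(BJ)/def2-SVP. 53.2 kcal/mol at B3LYP/def2-SVP, 53.0 kcal/mol at B3LYP-D3(BJ)/def2-SVP: this step's barrier moves by -0.2 kcal/mol between the two. Among the 161 steps of its class computed alike the median move is -0.6 kcal/mol; between -1.1 kcal/mol and 0.0 kcal/mol lie eight of ten: this step lies inside that span. In eight of ten or more of these steps the class's median, added to the barrier at B3LYP/def2-SVP, gave the barrier at B3LYP-D3(BJ)/def2-SVP to within 0.6 kcal/mol: on a next step of the class computed alike allow for that much. On this step itself 53.2 kcal/mol with the median added gives 52.6 kcal/mol, 0.4 kcal/mol from the 53.0 kcal/mol at B3LYP-D3(BJ)/def2-SVP: within that allowance.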